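`C1C[N+:7]([O-:2])=[CH:1]C1.CO[C:8](C)=[CH2:9]`

Two bonds have to be made, C1-C8 and O2-C9, and the drawing that asks for them is `C1C[N+:7]([O-:2])=[CH:1]C1.CO[C:8](C)=[CH2:9]>>CO[C@@:8]1(C)[C@H:1]2CCC[N:7]2[O:2][CH2:9]1`. I read the partners off that line. C1 stands in the ring of `[O-:2][N+:7]1=[CH:1]CCC1`, double-bonded to N7, and N7 carries O2. C8 carries a methoxy group and a methyl group, and C9 is the methylene end of `[CH2:9]=[C:8](C)OC`. Nothing is broken outright in the drawing. C1-N7 drops to a single bond. C8-C9 drops to a single bond.

As drawn, from left to right, this step is a 1,3-dipolar cycloaddition of a nitrone to an alkene.

The saddle point of this step is exo, and its reacting atoms form a ring of five atoms. Endo and exo go by the alkene's methyl group here, and not by its ether group. I commit to one geometry level: the saddle point and the minima on both sides were optimised at B3LYP-D3(BJ)/def2-SVP. Each other level here is a single point on those structures. Two questions stay open for me. How high is the barrier at each level? How far apart do the levels put it?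

The setting, unless another is named: electronic energy, B3LYP-D3(BJ)/def2-SVP, the gas phase, with a barrier measured from the separated molecules.

I begin with the shifts. I take the levels with the basis set of the geometry's level, then the levels with the other basis set. First on my list, with B3LYP-D3(BJ)/def2-SVP as the reference, B3LYP/def2-SVP//B3LYP-D3(BJ)/def2-SVP gives a barrier, counted from the separated molecules, that is 8.8 kcal/mol higher, in electronic energy in the gas phase. Second on my list, with B3LYP-D3(BJ)/def2-SVP as the reference, ωB97X-D/def2-SVP//B3LYP-D3(BJ)/def2-SVP gives a barrier, counted from the separated molecules, that is 2.3 kcal/mol higher, in electronic energy in the gas phase. Now I turn to the other basis set. Here, with B3LYP-D3(BJ)/def2-SVP as the reference, PBE0-D3(BJ)/def2-TZVP//B3LYP-D3(BJ)/def2-SVP gives a barrier, counted from the separated molecules, that is 4.8 kcal/mol higher, in electronic energy in the gas phase. I close the shifts with one entry: with B3LYP-D3(BJ)/def2-SVP as the reference, M06-2X/def2-TZVP//B3LYP-D3(BJ)/def2-SVP gives a barrier, counted from the separated molecules, that is 6.9 kcal/mol higher, in electronic energy in the gas phase.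

Now I write down the barriers themselves, in the same order. I start from the reference, where the calculation gives a 15.0 kcal/mol barrier at B3LYP-D3(BJ)/def2-SVP in the gas phase, in electronic energy, above the separated molecules. Next on the page I have a 23.8 kcal/mol barrier at B3LYP/def2-SVP//B3LYP-D3(BJ)/def2-SVP in the gas phase, in electronic energy, above the separated molecules. The second single point yields a 17.3 kcal/mol barrier at ωB97X-D/def2-SVP//B3LYP-D3(BJ)/def2-SVP in the gas phase, in electronic energy, above the separated molecules. The third one yields a 19.8 kcal/mol barrier at PBE0-D3(BJ)/def2-TZVP//B3LYP-D3(BJ)/def2-SVP in the gas phase, in electronic energy, above the separated molecules. The fourth one yields a 21.9 kcal/mol barrier at M06-2X/def2-TZVP//B3LYP-D3(BJ)/def2-SVP in the gas phase, in electronic energy, above the separated molecules.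

One question remains, and it concerns the two ends of the step. What energy separates the reactants from the product at each level? I keep the same order once more. For the reference, the computed value is a -20.7 kcal/mol reaction energy at B3LYP-D3(BJ)/def2-SVP in the gas phase, in electronic energy, between the separate, relaxed molecules of the two sides. Beside it I set a -11.8 kcal/mol reaction energy at B3LYP/def2-SVP//B3LYP-D3(BJ)/def2-SVP in the gas phase, in electronic energy, between the separate, relaxed molecules of the two sides. Then I note a -27.0 kcal/mol reaction energy at ωB97X-D/def2-SVP//B3LYP-D3(BJ)/def2-SVP in the gas phase, in electronic energy, between the separate, relaxed molecules of the two sides. The next line carries a -20.9 kcal/mol reaction energy at PBE0-D3(BJ)/def2-TZVP//B3LYP-D3(BJ)/def2-SVP in the gas phase, in electronic energy, between the separate, relaxed molecules of the two sides. My final entry is a -23.4 kcal/mol reaction energy at M06-2X/def2-TZVP//B3LYP-D3(BJ)/def2-SVP in the gas phase, in electronic energy, between the separate, relaxed molecules of the two sides.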